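As drawn in `C/[N:4]=[CH:7]/[N-:9][N+:3]#[C:5]c1cccc(C#N)c1>>C[n:4]1[cH:7][n:9][n:3][c:5]1-c1cccc(C#N)c1`, a methyl group sits on N4 and a phenyl ring on C5, and that ring carries a cyano group meta to its point of attachment. As drawn, from left to right, this step is a ring closure of an N-imidoyl nitrile imine to a 4H-1,2,4-triazole. The reactant is an open chain with N4 and C5 at its two reacting ends. N4 is joined by a double bond to C7, which bears one hydrogen; single bonds then link C7 to N9 and N9 to N3, and a triple bond links N3 to C5. N9 carries a formal negative charge and N3 a formal positive charge, so the reactant is neutral overall. The product is a neutral triazole, with the methyl group on the ring nitrogen N4 and the phenyl ring on C5. Its ring has five atoms: N4, C7, N9, N3 and C5. One bond is new on the product side, C5-N4, and no bond is gone. With the product ring written in alternating bonds, C7-N4 drops to a single bond, N9-C7 gains double-bond character, and C5-N3 drops to a double bond. N4 has three carbon neighbours in the product: the methyl carbon, C7 and C5. Reaction energies are differences between the reactant and the product, each at its lowest located minimum; one set of geometries, optimised at B3LYP-D3(BJ)/def2-SVP, serves both levels; the energies are electronic, in the gas phase. For this step the calculation gives a reaction energy of -53.4 kcal/mol at B3LYP-D3(BJ)/def2-SVP and of -51.7 kcal/mol at B3LYP-D3(BJ)/def2-TZVP: a shift of +1.7 kcal/mol. Among the 65 steps counted for this class, the median shift is +1.7 kcal/mol and eight of ten fall between +1.0 kcal/mol and +2.2 kcal/mol; this step, one of those counted, lies inside that span. Given a further step of the class, add 1.7 kcal/mol to the value at B3LYP-D3(BJ)/def2-SVP, and the result estimates that step's reaction energy at B3LYP-D3(BJ)/def2-TZVP, allowing 0.7 kcal/mol, that span's farthest reach from its median; it is the shift's spread that the margin measures: how near either level comes to the true value is another matter. Worked on this step, -53.4 kcal/mol plus 1.7 kcal/mol makes -51.7 kcal/mol: the value at B3LYP-D3(BJ)/def2-TZVP, to the tenth; the rule aside, 1.7 kcal/mol separates the value at B3LYP-D3(BJ)/def2-SVP from the value at B3LYP-D3(BJ)/def2-TZVP. B3LYP-D3(BJ)/def2-TZVP puts this step's reaction energy too high: on the same geometries ωB97M-V/def2-TZVP gives -62.2 kcal/mol.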